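`CS[B:6](SC)[CH2:4][C:1](C)=[O:9]`

Start with the groups around the reacting atoms. The boron atom B6 carries two methylthio groups and one carbon, the methylene carbon C4. C4 is joined in turn to the carbonyl carbon C1, and C1 bears a methyl group and the carbonyl oxygen O9. Read along the chain, that gives boron, methylene carbon, carbonyl carbon, oxygen: four atoms in a row, with boron at one end and oxygen at the other. The reaction as drawn is `CS[B:6](SC)[CH2:4][C:1](C)=[O:9]>>CS[B:6](SC)[O:9][C:1](C)=[CH2:4]`.

Go through the two sides atom by atom. Every atom on the left turns up on the right, so the two structures are isomers and nothing enters or leaves. The two methylthio groups stay on boron, the methyl group stays on C1, and C4 has two hydrogens on both sides. What has moved is boron: on the left it is bound to C4, on the right to O9. The ketone is gone. In the product C1 carries C4 as a terminal methylene through a double bond, and O9 is a single-bonded oxygen between C1 and B6. For a synthetic chemist, a carbon-bound boron enolate has become an oxygen-bound boron enolate. Boron has three bonds on both sides, two to sulfur and one to the chain, and neither side carries a formal charge. How high is the barrier for carrying boron from C4 to O9?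

Energies are electronic, at B3LYP-D3(BJ)/def2-SVP; the barrier is counted from the minimum at the reactant end of the path; each number in a solvent rests on single points at the gas-phase geometries and is set against the gas phase; 0.5 kcal/mol or less counts as about the same. The path runs from the structure with boron on C4 to the structure with boron on O9. For this move the calculation finds a barrier of 27.7 kcal/mol in the gas phase. With the conductor-like model, acetonitrile lowers the barrier by 2.1 kcal/mol; toluene lowers it by 1.1 kcal/mol. With SMD, acetonitrile lowers the barrier by 2.0 kcal/mol; toluene lowers it by 0.9 kcal/mol. The conductor-like model and SMD lie within 0.5 kcal/mol of each other in the barrier, for each solvent. The charges are IAO charges. The labelled atoms are the boron B6, the methylene carbon C4, the carbonyl carbon C1 and the carbonyl oxygen O9: B6-O9 forms, B6-C4 breaks, C4-C1 rises to a double bond and C1-O9 drops to a single bond. At the transition state the labelled atoms bear about as much charge, signs aside, as at the reactant end of the path. Of every 100 steps computed alike whose labelled atoms bear about as much charge, signs aside, at the transition state, acetonitrile in the conductor-like model lowers the barrier in 46, leaves it about the same in 36 and raises it in 18: this step is one of the 46 with the lower barrier; in SMD acetonitrile lowers this step's barrier.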